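The forecaster saw only the drawn structures, the list of bonds that change, and the method and medium asked for. It saw no energy, no length and no geometry from the calculation.

What do the structures say? The reactant is `CC(=O)NC(C)O`, with labels `C[C:5](=O)[NH:2][CH:1](C)[OH:3]`. The nitrogen N2 sits between the carbonyl carbon C5 and the carbon C1, and C1 carries the hydroxyl oxygen O3. The products are `[H]/[N:2]=[CH:1]\C` and `C[C:5](=O)[OH:3]`. C5-O3 forms, N2-C5 breaks and C1-O3 breaks. C1-N2 rises to a double bond. The four atoms C1, N2, C5 and O3 make up the ring of the transition state, and the hydrogen on O3 stays where it is.

How high should the climb be? The forecaster reasoned that the nitrogen lone pair would push the hydroxyl group off C1 while O3 would add to the carbonyl carbon. It expected a ring of four atoms to give poor orbital overlap, with two bonds having to break at once. The forecaster concluded that the barrier would be like those of other four-center group shifts without a catalyst.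

What should the saddle point look like? The forecaster pictured the oxygen roughly midway between C1 and C5, so that C1-O3 would be stretched beyond a single bond. It expected N2-C5 to lengthen as the amide bond let go. The forecaster argued that bond making and bond breaking would be intertwined and that the products would not lie greatly below the reactant. It therefore expected a transition state in the middle of the path.

Now the geometry of the calculation. The reactant end of the path has N2-C5 measuring 1.36 Å at the reactant end of the path and C1-O3 measuring 1.40 Å. The saddle point found has lengths of 1.78 Å for C5-O3 and 1.64 Å for N2-C5 and 2.08 Å for C1-O3 at the transition state, and it carries a single imaginary frequency of 489i cm-1.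

How far has each bond gone? A convention is needed for that: by bond order is meant the Wiberg bond order in the IAO basis, by charge the IAO charge, at B3LYP-D3(BJ)/def2-SVP. The calculation gives C5-O3 with a bond order of 0.50 at the transition state, N2-C5 with a bond order of 0.67 and C1-O3 with a bond order of 0.29. In terms of progress, C1-O3 has made 71% of its change in bond order, and N2-C5 has made 46% of its change in bond order. Over the whole ring, the three forming and breaking bonds have made 54% of their change in bond order on average.

For the energy a second convention applies: unless something else is named, an energy here is an electronic energy at ωB97M-V/def2-TZVP on geometries from B3LYP-D3(BJ)/def2-SVP in the gas phase, and a barrier is counted from the minimum at the reactant end of the path. The calculation gives a barrier of 65.7 kcal/mol in electronic energy above the minimum at the reactant end of the path at ωB97M-V/def2-TZVP//B3LYP-D3(BJ)/def2-SVP in the gas phase. Across the step it gives a reaction energy of 15.5 kcal/mol in electronic energy between the minima at the two ends of the path at ωB97M-V/def2-TZVP//B3LYP-D3(BJ)/def2-SVP in the gas phase.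

That leaves the verdicts, item by item. On the climb, the blind forecast of 47.0 kcal/mol for the barrier in electronic energy above the minimum at the reactant end of the path at ωB97M-V/def2-TZVP//B3LYP-D3(BJ)/def2-SVP in the gas phase came out 18.7 kcal/mol too low. On the amide bond, the blind forecast of 1.85 Å for N2-C5 at the transition state came out 0.21 Å too long. On the bond from C1 to the hydroxyl oxygen, the forecast of 1.95 Å for C1-O3 came out 0.13 Å too short, which counts as a hit. On the place of the saddle point along the path, the blind forecast that the transition state would be central holds: the saddle point is central.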